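I start with what is drawn. The reactant is `C(CC[CH:2]=[CH2:5])C/[CH:9]=[CH:6]/[CH:8]=[CH2:3]`. At one end sits a diene: C3, C8, C6, C9 in a row. C3 is a free methylene end. C9 carries a chain of four methylene groups. At the other end of that chain sits an alkene, C2 and C5. C2 is the carbon attached to the chain, and C5 is the free methylene end. No heteroatom anywhere, only carbon and hydrogen.

The product is `C1CC[C@H:2]2[C@H:9](C1)[CH:6]=[CH:8][CH2:3][CH2:5]2`. I read the changes off the two drawings. C3-C5 forms. C9-C2 forms. C8-C6 rises to a double bond. C3-C8 drops to a single bond, C6-C9 drops to a single bond, and C5-C2 drops to a single bond. Two six-membered rings result, sharing the C9-C2 edge. The calculation follows the trans shape of the transition state.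

Now, what would one expect without numbers? The forecaster reasoned that neither partner carries anything but alkyl groups, so it expected one pericyclic event with a single transition state and no intermediate. The forecaster argued that the chain holds C9 and C2 close and that C9 is the more substituted diene carbon, so C9-C2 should change before C3-C5. The forecaster judged the reaction strongly exothermic, yet it expected the transition state to lie midway. For the barrier, the forecaster thought that an unactivated alkene and an alkyl diene should give a figure typical of such plain partners, and that the trans shape would add a small cost.

I need conventions before any number. On energies: unless something else is named, an energy here is an electronic energy at B3LYP-D3(BJ)/def2-SVP in the gas phase, and a barrier is counted from the minimum at the reactant end of the path. On bonds: the bond orders are of Wiberg's kind, in the IAO basis.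

I walk the path from the reactant end. I look at the two gaps between the carbon ends that must join. The calculation gives this stop on the climb: 24% into the stretch of the path in which the bonds change, the electronic energy at B3LYP-D3(BJ)/def2-SVP in the gas phase stands at 12.9 kcal/mol above the minimum at the reactant end of the path; C3-C5 is 2.48 Å long (bond order 0.14), C9-C2 is 2.52 Å long (0.12).

Where is the top? According to the calculation, the transition state comes at 44% of the stretch of the path in which the bonds change. On that placement, the blind forecast that the transition state would be central does not hold: judged by how far the bond changes have come, the transition state is early.

How high is the top? The calculation gives a 16.8 kcal/mol barrier in electronic energy above the minimum at the reactant end of the path at B3LYP-D3(BJ)/def2-SVP in the gas phase. Beside it stands a 22.7 kcal/mol barrier in electronic energy above the minimum at the reactant end of the path at ωB97M-V/def2-TZVP//B3LYP-D3(BJ)/def2-SVP in the gas phase. On the height, the blind forecast of 25.0 kcal/mol for the barrier in electronic energy above the minimum at the reactant end of the path at B3LYP-D3(BJ)/def2-SVP in the gas phase came out 8.2 kcal/mol too high.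

How do the two new bonds compare at the top? By the calculation, C3-C5 and C9-C2 are about equally far along at the transition state. I check the midpoints too. In the calculation, C3-C5 is half changed at 52% of the stretch of the path in which the bonds change, and C9-C2 is half changed at 56% of that stretch. On the sequence, the blind forecast that C9-C2 would change before C3-C5 along the path stays open: the calculation does not settle it.

Does anything interrupt the path? On its form, the forecast that the path would run in one stage holds: along the path the bonds change in one stage.

I go on to the product end. The same two carbon pairs are what I watch, now as ring bonds. The calculation gives for this stop: 96% into the stretch of the path in which the bonds change, the electronic energy at B3LYP-D3(BJ)/def2-SVP in the gas phase stands at -27.1 kcal/mol above the minimum at the reactant end of the path; C3-C5 is 1.67 Å long (bond order 0.96), C9-C2 is 1.77 Å long (0.90).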